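`CO/[CH:6]=[CH:8]/[CH:4]=[CH2:2].O=C[CH:1]=[CH2:3]`

Six carbon atoms make up the ring in which the bonds change at the saddle point: C2, C4, C8 and C6 of the diene `C=C/C=C/OC`, and C1 and C3 of its partner `C=CC=O`. With labels the step reads `CO/[CH:6]=[CH:8]/[CH:4]=[CH2:2].O=C[CH:1]=[CH2:3]>>CO[C@H:6]1[CH:8]=[CH:4][CH2:2][C@H:1](C=O)[CH2:3]1`. The methoxy group stands on C6, the aldehyde group on C1. Two new bonds close the cyclohexene `CO[C@H:6]1[CH:8]=[CH:4][CH2:2][C@H:1](C=O)[CH2:3]1`: C2-C1 forms and C6-C3 forms. Inside the diene, C2-C4 drops to a single bond, C8-C6 drops to a single bond, and C4-C8 rises to a double bond. In the partner, C1-C3 drops to a single bond. The transition state has the exo shape, with the diene s-cis.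

The saddle point and the minima on both sides were optimised at B3LYP-D3(BJ)/def2-SVP in the gas phase; every other level treated below is a single point on those geometries. What remains open is a matter of numbers. How high is the barrier at the level of the geometries? Which way, and by how much, does it move when the level is changed while the geometries are kept?

A convention is needed at this point: unless something else is named, an energy here is an electronic energy at B3LYP-D3(BJ)/def2-SVP in the gas phase, and a barrier is counted from the separated molecules. The shifts are taken one level at a time, beginning with the change of basis set alone. The calculation gives that going from B3LYP-D3(BJ)/def2-SVP to B3LYP-D3(BJ)/def2-TZVP//B3LYP-D3(BJ)/def2-SVP, in electronic energy in the gas phase, raises the barrier, counted from the separated molecules, by 3.9 kcal/mol. For the next level, going from B3LYP-D3(BJ)/def2-SVP to M06-2X/def2-TZVP//B3LYP-D3(BJ)/def2-SVP, in electronic energy in the gas phase, raises the barrier, counted from the separated molecules, by 5.6 kcal/mol. In the same way, going from B3LYP-D3(BJ)/def2-SVP to ωB97M-V/def2-TZVP//B3LYP-D3(BJ)/def2-SVP, in electronic energy in the gas phase, raises the barrier, counted from the separated molecules, by 6.6 kcal/mol. Two levels remain, which share a name and differ in basis set. According to the calculation, going from B3LYP-D3(BJ)/def2-SVP to ωB97X-D/def2-SVP//B3LYP-D3(BJ)/def2-SVP, in electronic energy in the gas phase, raises the barrier, counted from the separated molecules, by 3.9 kcal/mol. Finally, going from B3LYP-D3(BJ)/def2-SVP to ωB97X-D/def2-TZVP//B3LYP-D3(BJ)/def2-SVP, in electronic energy in the gas phase, raises the barrier, counted from the separated molecules, by 7.5 kcal/mol.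

What these shifts show concerns these levels and this one saddle point; which number is the right one is left open. As for the barriers themselves, the calculation gives that the barrier in electronic energy above the separated molecules in the gas phase, always with the saddle point and the minima on both sides as optimised at B3LYP-D3(BJ)/def2-SVP, comes to 12.4 kcal/mol at B3LYP-D3(BJ)/def2-SVP, 16.3 kcal/mol at B3LYP-D3(BJ)/def2-TZVP, 18.0 kcal/mol at M06-2X/def2-TZVP, 19.0 kcal/mol at ωB97M-V/def2-TZVP, 16.3 kcal/mol at ωB97X-D/def2-SVP and 19.9 kcal/mol at ωB97X-D/def2-TZVP.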